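I start with what is drawn. The reactant is `Nc1c[nH]c(O)c1`, a five-membered ring with one nitrogen in it. With labels it reads `N[c:6]1[cH:1][c:9](O)[nH][cH:3]1`. C6 bears the amino group. C9 bears the hydroxy group and is joined to the ring nitrogen. C3 carries one hydrogen and is joined to that nitrogen as well. C1 carries one hydrogen and stands between C6 and C9.

Now the product, `N[C:6]1=[CH:1][C@:9]2(O)N[C@H:3]12`. C9 and C3 are joined here. In the reactant they are linked only through the other ring atoms. So one bond forms, C9-C3, and none breaks. The new bond cuts across the old ring. I read off a three-membered ring of C9, C3 and the nitrogen, and a four-membered ring of C6, C1, C9 and C3. The two share the new bond. C6-C1 is drawn as a double bond in the product. C9 and C3 are both stereocentres there.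

I commit to that: a single ring closure within one molecule. At the saddle point the atoms being joined, C9 and C3, form a ring of three atoms with the nitrogen between them. The saddle point and the minima on both sides of it were optimised at B3LYP-D3(BJ)/def2-SVP. Every other level is a single point on those structures.

What do I want to know? How high is the climb? How much does the number move when the level changes? Which way does it move?

I need a convention for the energies: what follows is electronic energy at B3LYP-D3(BJ)/def2-SVP in the gas phase wherever nothing else is named, with each barrier counted from the minimum at the reactant end of the path.

Shifts come ahead of the barriers. I take the dispersion term to begin with: at B3LYP-D3(BJ)/def2-SVP, in electronic energy, the D3(BJ) dispersion term moves the barrier, counted from the minimum at the reactant end of the path, by 0.4 kcal/mol, which counts as about the same. Then I change level, and the calculation finds that going from B3LYP-D3(BJ)/def2-SVP to M06-2X/def2-TZVP//B3LYP-D3(BJ)/def2-SVP, in electronic energy in the gas phase, lowers the barrier, counted from the minimum at the reactant end of the path, by 1.7 kcal/mol.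

Now the barriers themselves, in that order of levels: keeping the structures of the saddle point and of the minima on both sides as B3LYP-D3(BJ)/def2-SVP gave them, the barrier in electronic energy above the minimum at the reactant end of the path in the gas phase is 83.9 kcal/mol at B3LYP-D3(BJ)/def2-SVP, 83.6 kcal/mol at B3LYP/def2-SVP and 82.2 kcal/mol at M06-2X/def2-TZVP.

The product end of the path remains. How does it stand relative to the reactant end? At the geometry's own level I get a reaction energy in electronic energy between the minima at the two ends of the path at B3LYP-D3(BJ)/def2-SVP in the gas phase that comes to 70.3 kcal/mol. With the dispersion term left out, the computed result is a reaction energy in electronic energy between the minima at the two ends of the path at B3LYP/def2-SVP//B3LYP-D3(BJ)/def2-SVP in the gas phase that comes to 69.7 kcal/mol. The third level yields a reaction energy in electronic energy between the minima at the two ends of the path at M06-2X/def2-TZVP//B3LYP-D3(BJ)/def2-SVP in the gas phase that comes to 65.1 kcal/mol.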